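Which bonds have to be made and broken here, and between which labelled atoms? Read them from the reaction as drawn: `COC(=O)C[C:5]#[N+:4][S-:1].C1CC1[CH:3]=[CH2:2]>>COC(=O)C[C:5]1=[N:4][S:1][CH2:2][C@@H:3]1C1CC1`. As drawn, from left to right, this step is a 1,3-dipolar cycloaddition of a nitrile sulfide to an alkene.

Two bonds form: C5-C3 and S1-C2. Is any bond broken outright? None is. C3-C2 drops to a single bond, and C5-N4, drawn triple on the left, is drawn double on the right. What are you starting from? In the nitrile sulfide, N4 carries the formal positive charge and S1, bonded to N4, carries the formal negative charge. C5 bears a methylene group, and that methylene links it to a methyl ester. The other molecule is an alkene with a cyclopropyl group and one hydrogen on C3, while C2 is its methylene end. And what do you get on the right? A neutral five-membered ring made of C5, N4, S1, C2 and C3, with no formal charges. In that ring, C3 is bonded to C5, C2, the cyclopropyl group and one hydrogen, and it is drawn as a stereocentre of one configuration.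

A barrier is counted from the separated molecules; a solvent model enters by single points alone, on the geometries optimised in the gas phase; one level serves throughout, B3LYP-D3(BJ)/def2-SVP, and the energies are electronic. This step has a barrier of 4.0 kcal/mol in the gas phase and one of 5.7 kcal/mol in a conductor-like polarizable continuum model of toluene; that makes a shift of +1.7 kcal/mol. Among the steps counted for the class, 570 in all, the shifts centre on a median of +1.4 kcal/mol, with eight of ten inside +0.9 kcal/mol to +2.3 kcal/mol; this step belongs to those counted and lies within that span. For a further step that belongs to this class, the barrier in the gas phase plus 1.4 kcal/mol serves as the estimate of the one in the conductor-like model of toluene, plus or minus 0.9 kcal/mol, the farthest that the span runs from its median; that margin is on the change of medium alone; at 0.9 kcal/mol the margin is over half of the median's 1.4 kcal/mol: the rule says which way the barrier shifts rather than how far. Carried out on this step, the rule gives 4.0 kcal/mol plus 1.4 kcal/mol, that is 5.4 kcal/mol; the calculation in the conductor-like model of toluene gives 5.7 kcal/mol; the gap, 0.3 kcal/mol, lies inside the margin; the barrier in the gas phase, left as it is, lies 1.7 kcal/mol from the value computed in the conductor-like model of toluene.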